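The reaction `O=c1o[cH:4][cH:5][cH:8][c:9]1Cl.CS[C:2]#[C:1]C>>CS[C:2]1=[C:1](C)[C@H:4]2OC(=O)[C@:9]1(Cl)[CH:8]=[CH:5]2` carries chlorine on C9 of the ring and a methylthio group on C2 of the alkyne, with a methyl group on C1 as the other alkyne substituent. As drawn, from left to right, this step is a Diels-Alder reaction of a 2-pyrone with an alkyne. The ring partner `O=c1o[cH:4][cH:5][cH:8][c:9]1Cl` is a six-membered lactone: the ring oxygen stands between the carbonyl carbon and C4, and the carbonyl carbon is bonded to C9 on its other side. C4, C5 and C8 each bear one hydrogen, and C9 bears chlorine in place of a hydrogen. Of the two reacting ring carbons, C4 is thus the one attached to the ring oxygen and C9 the one attached to the carbonyl carbon. The alkyne `C[C:1]#[C:2]SC` bears no hydrogen on C1 or C2: sulfur links C2 to its methyl group, and C1 bears its methyl group directly. Two bonds form: C9-C2 joins the chlorine-bearing carbon to the sulfur-bearing alkyne carbon, and C4-C1 joins the oxygen-bearing ring carbon to the methyl-bearing alkyne carbon. In the same step C8-C5 rises to a double bond, C9-C8 and C5-C4 each drop to a single bond, and C2-C1 drops to a double bond. The product `CS[C:2]1=[C:1](C)[C@@H:4]2[CH:5]=[CH:8][C@@:9]1(Cl)C(=O)O2` is bicyclic: a new six-membered carbon ring runs through C9, C2, C1, C4, C5 and C8, and the lactone bridge of ring oxygen and carbonyl carbon spans C4 and C9. C4 and C9 are now the two bridgeheads, C4 with its hydrogen and C9 with its chlorine.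

Gas phase, electronic energies, barriers from the separated molecules; the geometries come from B3LYP-D3(BJ)/def2-SVP. This step's barrier reads 14.8 kcal/mol at B3LYP-D3(BJ)/def2-SVP and 18.6 kcal/mol at B3LYP-D3(BJ)/def2-TZVP, a move by +3.8 kcal/mol. That move has a median of +3.7 kcal/mol in its class (163 steps computed alike) and runs from +2.9 kcal/mol to +4.6 kcal/mol in eight of ten: this step lies inside that span. The barrier at B3LYP-D3(BJ)/def2-SVP with the class's median added came within 0.9 kcal/mol of the barrier at B3LYP-D3(BJ)/def2-TZVP in eight of ten or more of these steps: allow for as much on a next step of the class. For this step too the sum came within the allowance: 18.5 kcal/mol, 0.1 kcal/mol from its barrier at B3LYP-D3(BJ)/def2-TZVP; without the median added the miss is 3.8 kcal/mol; this step is one of the 163 steps counted.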